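`C=[C:5]=[O:1].C=N[NH:6][NH2:7]`

Six atoms make up the ring at the saddle point of this step: C5, H6, N6, N7, H7 and O1. The molecules that meet there are `C=[C:5]=[O:1]` and `C=N[NH:6][NH2:7]`, and the structures as drawn already say what has to change. C5 is the middle carbon of `C=[C:5]=[O:1]`, joined to a methylene carbon and to O1. In `C=N[NH:6][NH2:7]`, N7 stands at the end of the chain with two hydrogens, and N6 carries one hydrogen and links N7 to the nitrogen that bears the methylene group. In this step C5-H6 forms and O1-H7 forms, while H6-N6 breaks and H7-N7 breaks. N6-N7 rises to a double bond, and C5-O1 drops to a single bond. The products are `C=CO` and `[H]/N=N\N=C`.

The discussion here is confined to this one saddle point and to the levels named. How high does the saddle point stand above the separated molecules? What energy separates the two sides of the reaction? And how far do these numbers differ from level to level?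

The level is B3LYP-D3(BJ)/def2-SVP in the gas phase and the energies are given in electronic energy, unless something else is named; a barrier is counted from the separated molecules. That level is the one at which the saddle point and the minima on both sides were optimised; every other level named below is a single point on those structures. The calculation assigns this step a barrier of 39.3 kcal/mol in electronic energy above the separated molecules at B3LYP-D3(BJ)/def2-SVP in the gas phase. For the overall change it finds a 9.1 kcal/mol reaction energy in electronic energy between the separate, relaxed molecules of the two sides at B3LYP-D3(BJ)/def2-SVP in the gas phase.

Next comes B3LYP/def2-SVP, which leaves the dispersion term out. On the same structures it yields a barrier of 42.6 kcal/mol in electronic energy above the separated molecules at B3LYP/def2-SVP//B3LYP-D3(BJ)/def2-SVP in the gas phase. Its figure for the overall change is an 8.7 kcal/mol reaction energy in electronic energy between the separate, relaxed molecules of the two sides at B3LYP/def2-SVP//B3LYP-D3(BJ)/def2-SVP in the gas phase. At B3LYP-D3(BJ)/def2-SVP, in electronic energy, the D3(BJ) dispersion term lowers the barrier, counted from the separated molecules, by 3.4 kcal/mol.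

Two further levels use another functional and another basis set, and each is again a single point. At the first of them the saddle point carries a barrier of 53.7 kcal/mol in electronic energy above the separated molecules at M06-2X/def2-TZVP//B3LYP-D3(BJ)/def2-SVP in the gas phase. The overall change comes to a 6.6 kcal/mol reaction energy in electronic energy between the separate, relaxed molecules of the two sides at M06-2X/def2-TZVP//B3LYP-D3(BJ)/def2-SVP in the gas phase. Going from B3LYP-D3(BJ)/def2-SVP to M06-2X/def2-TZVP//B3LYP-D3(BJ)/def2-SVP, in electronic energy in the gas phase, raises the barrier, counted from the separated molecules, by 14.4 kcal/mol.

The remaining level is applied to the same structures once more. Here the saddle point carries a barrier of 53.3 kcal/mol in electronic energy above the separated molecules at ωB97M-V/def2-TZVP//B3LYP-D3(BJ)/def2-SVP in the gas phase. The overall change stands at a 6.0 kcal/mol reaction energy in electronic energy between the separate, relaxed molecules of the two sides at ωB97M-V/def2-TZVP//B3LYP-D3(BJ)/def2-SVP in the gas phase. Going from B3LYP-D3(BJ)/def2-SVP to ωB97M-V/def2-TZVP//B3LYP-D3(BJ)/def2-SVP, in electronic energy in the gas phase, raises the barrier, counted from the separated molecules, by 14.0 kcal/mol.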